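`CC[CH:9]=[N+:1]=[N-:7].FC(F)[C:8]#[CH:3]>>CC[C@H:9]1[N:1]=[N:7][CH:3]=[C:8]1C(F)F`

`CC[CH:9]=[N+:1]=[N-:7].c1coc([C:8]#[CH:3])n1>>CC[C@@H:9]1[N:1]=[N:7][CH:3]=[C:8]1c1ncco1`

Each of the two reactions drawn here, read from left to right, is a 1,3-dipolar cycloaddition of a diazo compound to an alkyne.

What stays the same in both reactions is the diazo partner and the way it joins up. That partner has an ethyl group on C9, with C9 bound to N1 and N1 bound to N7; N1 carries the formal plus charge and N7 the formal minus charge. The other partner in each case is a terminal alkyne, with C8 triple-bonded to C3 and a hydrogen on C3. Two bonds form: C9-C8 and N7-C3. C9-N1 drops to a single bond, and the C8-C3 triple bond becomes a double bond. As drawn, no bond breaks and no atom leaves.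

The one change is the group on C8, an atom that gains a bond. In the difluoromethyl member it is a carbon carrying two fluorines and one hydrogen. In the oxazol-2-yl member it is a five-membered ring of three carbons, one oxygen and one nitrogen, tied to C8 through the ring carbon between oxygen and nitrogen. Each product is a five-membered ring of C9, N1, N7, C3 and C8, with a double bond between N1 and N7 and another between C3 and C8. C9 is now a ring carbon bearing one hydrogen and the ethyl group.

The numbers compared are electronic energies at B3LYP-D3(BJ)/def2-SVP; which barrier is the lower is said only for gaps over 1.0 kcal/mol; for either member a barrier is the height above the separated molecules; the geometries come from the gas phase for both media.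

In the gas phase, the difluoromethyl member has a barrier of 5.2 kcal/mol and the oxazol-2-yl member one of 4.9 kcal/mol; with 0.3 kcal/mol between the two, the barriers are too close to call.

In a conductor-like polarizable continuum model of acetonitrile the calculation gives 6.5 kcal/mol for the difluoromethyl member and 7.6 kcal/mol for the oxazol-2-yl member: the difluoromethyl member has the lower one, by 1.1 kcal/mol.

Between the gas phase and the conductor-like model of acetonitrile the two barriers move by +1.3 kcal/mol (the difluoromethyl member) and +2.7 kcal/mol (the oxazol-2-yl member); with its sign, as the oxazol-2-yl member's barrier less the difluoromethyl member's, the gap reads -0.3 kcal/mol and then +1.1 kcal/mol: a move of 1.4 kcal/mol.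

Among 326 counted pairs that 312 reactions of the class form, a barrier's move has a median size of 1.5 kcal/mol, a gap's move one of 0.6 kcal/mol, and eight of ten gaps move by no more than 1.4 kcal/mol; where the gap is called in the gas phase, in 225 pairs, the order holds in the conductor-like model of acetonitrile in 203, turns in 1 and is too close to call in 21; this pair is one of those counted.

With a further pair of the class in view, what the gap is in the gas phase serves as the estimate in the conductor-like model of acetonitrile, and 1.4 kcal/mol is what eight of ten keep within; against a gap's 0.6 kcal/mol, a barrier's own median move is 1.5 kcal/mol: twice as much or more; none of these numbers says how accurate the continuum model is.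

Here the gap moves by 1.4 kcal/mol and so lies within the 1.4 kcal/mol that eight of ten keep; the order of the two is too close to call in the gas phase and called in the conductor-like model of acetonitrile, with the difluoromethyl member the lower.

How often such an estimate holds was counted on some computed cases of the class; for further cases it may hold less often.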